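The bonds to be made and unmade are read from the step as drawn, `c1coc([C:8](COC/[CH:3]=[CH:2]/[CH:1]=[CH2:4])=[CH2:9])c1>>c1coc([C@:8]23COC[C@@H:3]2[CH:2]=[CH:1][CH2:4][CH2:9]3)c1`. C4-C9 forms and C3-C8 forms. C4 and C3 are the two ends of the diene, while C9 and C8 are the two carbons of the alkene that bears the furan ring on C8. In the same step, C4-C1 drops to a single bond, C2-C3 drops to a single bond, C9-C8 drops to a single bond, and C1-C2 rises to a double bond. A chain of methylene, oxygen and methylene links C3 to C8 throughout. The product carries a six-membered carbon ring fused to a five-membered ring that holds the oxygen. The saddle point between the two ends has a trans ring fusion. The step drawn here, read from left to right, is an intramolecular Diels-Alder reaction.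

Two questions remain open for this one saddle point. How high is the barrier, and does that height stay one number when the kind of energy is changed? A third concerns the far end of the path: where does the step finish?

For what follows, the level is ωB97M-V/def2-TZVP//B3LYP-D3(BJ)/def2-SVP in the gas phase and the energies are given in electronic energy, unless something else is named; a barrier is counted from the reactant at its lowest located minimum. Starting from the bare electronic energy, the calculation gives a 26.6 kcal/mol barrier in electronic energy above the reactant at its lowest located minimum at ωB97M-V/def2-TZVP//B3LYP-D3(BJ)/def2-SVP in the gas phase.

The zero-point term is the next stage, and going from electronic energy to electronic energy with zero-point energy at B3LYP-D3(BJ)/def2-SVP in the gas phase moves the barrier, counted from the reactant at its lowest located minimum, by 0.5 kcal/mol, which counts as about the same. With that term included, the step has a 27.2 kcal/mol barrier in electronic energy with zero-point energy above the reactant at its lowest located minimum at ωB97M-V/def2-TZVP//B3LYP-D3(BJ)/def2-SVP in the gas phase.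

Enthalpy comes next, and going from electronic energy to enthalpy at B3LYP-D3(BJ)/def2-SVP in the gas phase moves the barrier, counted from the reactant at its lowest located minimum, by 0.7 kcal/mol, which counts as about the same. The corresponding value for the step is a 25.9 kcal/mol barrier in enthalpy above the reactant at its lowest located minimum at ωB97M-V/def2-TZVP//B3LYP-D3(BJ)/def2-SVP in the gas phase.

The passage to free energy is a further stage, for which going from electronic energy to free energy (harmonic, 1 atm) at B3LYP-D3(BJ)/def2-SVP in the gas phase raises the barrier, counted from the reactant at its lowest located minimum, by 3.8 kcal/mol. The calculation places the saddle point at a 30.4 kcal/mol barrier in free energy (harmonic, 1 atm) above the reactant at its lowest located minimum at ωB97M-V/def2-TZVP//B3LYP-D3(BJ)/def2-SVP in the gas phase.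

The treatment of the low modes is the next choice, and going from electronic energy to free energy (low modes after Grimme, 1 atm) at B3LYP-D3(BJ)/def2-SVP in the gas phase raises the barrier, counted from the reactant at its lowest located minimum, by 2.6 kcal/mol. That treatment yields a 29.2 kcal/mol barrier in free energy (low modes after Grimme, 1 atm) above the reactant at its lowest located minimum at ωB97M-V/def2-TZVP//B3LYP-D3(BJ)/def2-SVP in the gas phase.

The standard state of a free energy for dissolved species is the reference concentration to which every species is referred, a convention of bookkeeping and no property of the molecule. On that reference, the harmonic treatment yields a 30.4 kcal/mol barrier in free energy (harmonic, 1 M) above the reactant at its lowest located minimum at ωB97M-V/def2-TZVP//B3LYP-D3(BJ)/def2-SVP in the gas phase. The low-mode treatment on the same reference yields a 29.2 kcal/mol barrier in free energy (low modes after Grimme, 1 M) above the reactant at its lowest located minimum at ωB97M-V/def2-TZVP//B3LYP-D3(BJ)/def2-SVP in the gas phase.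

There remains the far end of the path, the fused product.

The step has a reaction energy of -28.3 kcal/mol in electronic energy between the minima at the two ends of the path at B3LYP-D3(BJ)/def2-SVP in the gas phase.

The path ends with a reaction energy of -33.7 kcal/mol in electronic energy between the minima at the two ends of the path at ωB97M-V/def2-TZVP//B3LYP-D3(BJ)/def2-SVP in the gas phase.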